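The bonds to be made and broken carry labels on their non-hydrogen atoms in the reaction as drawn: `C[O:9][C@H:6](CCO)[CH3:2]>>C[O+:9]=[C-:6]CCO.[CH4:2]`

In this step a carbon-hydrogen bond forms, a carbon-carbon bond breaks, a carbon-hydrogen bond breaks and a carbon-oxygen single bond becomes a double bond; the steps of its class, steps that start from one molecule, taken from two public data sets and computed anew, all share this pattern of bonds between the same elements.

In the steps of one class the same bonds change and the same ones share an atom; the members have at most 10 non-hydrogen atoms.

What is the starting molecule? It is one open chain that holds an ether and an alcohol, with no ring. C6 is its stereocentre and bears four groups: H6, the methyl carbon C2, the methoxy oxygen O9 and a two-carbon chain that ends in a hydroxyl group.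

Which bonds change, and between which atoms? C6 loses two of those groups: C6-H6 breaks and C6-C2 breaks. C2-H6 forms in the same step, joining the two atoms that C6 gave up. O9-C6 rises to a double bond.

How are the reacting atoms arranged at the saddle point? C2, H6 and C6 form a ring of three atoms, and O9 lies outside it.

What does each reacting atom bear in the products? C6 bears a formal negative charge, the double bond to O9 and the chain. O9 bears a formal positive charge. C2 bears the former H6 in the second product, methane, a molecule apart from the first.

The two barriers are taken from the minimum at the reactant end of the path; one level serves throughout, B3LYP-D3(BJ)/def2-SVP in the gas phase, for geometries and harmonic frequencies too; in this class one molecule passes through the saddle point.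

The energy that vibrations keep at absolute zero, the zero-point energy, differs between starting point and saddle point: that difference is added to the electronic barrier.

This step's barrier goes from 84.4 kcal/mol in electronic energy to 79.0 kcal/mol with zero-point energy: by -5.4 kcal/mol.

Over 199 counted steps of the class: a median correction of -4.3 kcal/mol, -5.3 kcal/mol to -3.2 kcal/mol for four in five; this step's correction lies under that range.

A margin of 1.1 kcal/mol around the electronic barrier less 4.3 kcal/mol took in at least four in five of these steps: keep it for a further step.

On this step the rule predicts 80.1 kcal/mol, the calculation finds 79.0 kcal/mol, 1.1 kcal/mol away, inside the margin; the margin is the greater distance from the median to an end of the range, so a step past the end nearer the median may still fall inside it.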